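The oxazol-2-yl member: `c1coc([C:9](=[O:6])[SiH3:8])n1>>c1coc([C:9][O:6][SiH3:8])n1`. The tert-butyl member: `CC(C)(C)[C:9](=[O:6])[SiH3:8]>>CC(C)(C)[C:9][O:6][SiH3:8]`. As drawn, from left to right, either reaction is a 1,2-shift of silicon from carbon to oxygen in an acylsilane.

Both the oxazol-2-yl member and the tert-butyl member share one reacting core: a carbonyl carbon C9, double-bonded to O6 and bonded to the silicon Si8, which carries three hydrogens. In the same step of each reaction, Si8-O6 forms and Si8-C9 breaks. C9-O6 drops to a single bond. The one group that changes sits directly on C9, at the carbon end of the breaking bond. In the oxazol-2-yl member that group is a five-membered ring of three carbons, one nitrogen and one oxygen, joined to C9 through the ring carbon between the nitrogen and the oxygen. In the tert-butyl member it is a carbon carrying three methyl groups. In each product C9 is a carbene carbon, bonded to the changed group and to O6, and O6 is bonded to Si8.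

At 1.0 kcal/mol or less a gap counts as too close to call; every barrier below is an electronic energy in the gas phase; for either member a barrier is the height above the reactant at its lowest located minimum; the geometries come from B3LYP-D3(BJ)/def2-SVP for both levels. The barriers at B3LYP-D3(BJ)/def2-SVP are 39.4 kcal/mol for the oxazol-2-yl member and 37.7 kcal/mol for the tert-butyl member; the gap is 1.7 kcal/mol, and the lower barrier is the tert-butyl member's. The oxazol-2-yl member comes to a barrier of 35.9 kcal/mol at B3LYP-D3(BJ)/def2-TZVP, the tert-butyl member to one of 33.8 kcal/mol, a gap of 2.1 kcal/mol with the tert-butyl member as the lower. The oxazol-2-yl member's barrier moves by -3.5 kcal/mol from B3LYP-D3(BJ)/def2-SVP to B3LYP-D3(BJ)/def2-TZVP, the tert-butyl member's by -3.9 kcal/mol; with its sign, as the tert-butyl member's barrier less the oxazol-2-yl member's, the gap reads -1.7 kcal/mol and then -2.1 kcal/mol: a move of 0.4 kcal/mol. Taking the counted pairs of the class together, 98 pairs of 80 reactions, a gap moves by 0.2 kcal/mol in the median where a barrier moves by 3.5 kcal/mol (sizes alone), and by 0.5 kcal/mol or less in eight pairs of ten; among the 60 pairs with a called gap at B3LYP-D3(BJ)/def2-SVP the order is the same at B3LYP-D3(BJ)/def2-TZVP for 57, the other way round for none and too close to call for 3; the count takes in this pair too. Where a further pair of the class comes in, the gap at B3LYP-D3(BJ)/def2-SVP stands for the gap at B3LYP-D3(BJ)/def2-TZVP, give or take 0.5 kcal/mol in eight cases of ten; a single barrier is another matter: its median move, 3.5 kcal/mol, is at least twice the gap's, 0.2 kcal/mol; how true either level is lies outside these numbers. This pair's gap moves by 0.4 kcal/mol, within the allowance of 0.5 kcal/mol; the tert-butyl member has the lower barrier at B3LYP-D3(BJ)/def2-SVP and at B3LYP-D3(BJ)/def2-TZVP alike: the order holds.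

How often such an estimate holds was counted on some computed cases of the class; for further cases it may hold less often.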